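Take `FC(F)[C:6]#[N+:4][S-:8].FC(F)(F)Oc1ccc([C:7]#[N:1])cc1>>FC(F)[c:6]1[n:4][s:8][c:7](-c2ccc(OC(F)(F)F)cc2)[n:1]1`: the bonds to make are C6-N1 and S8-C7, and no bond breaks outright. C6-N4 and N1-C7 are drawn as triple bonds on the left and remain as bonds of the new ring. C6 carries the difluoromethyl group, and N4 links it to S8. N4 bears the formal positive charge and S8 the formal negative one. C7 carries the aryl ring with the trifluoromethoxy group. The product is a five-membered ring that holds one sulfur, two nitrogens and two carbons.

The step drawn here, read from left to right, is a 1,3-dipolar cycloaddition of a nitrile sulfide to a nitrile.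

A chemist planning this step asks how high its barrier is. Which kind of energy is being quoted? Does the number move with the method? What does a solvent do to it?

What follows is electronic energy at ωB97M-V/def2-TZVP on geometries from B3LYP-D3(BJ)/def2-SVP in the gas phase wherever nothing else is named, with each barrier counted from the separated molecules. On that basis, the climb to the saddle point comes out as a 6.0 kcal/mol barrier in electronic energy above the separated molecules at ωB97M-V/def2-TZVP//B3LYP-D3(BJ)/def2-SVP in the gas phase.

Now change the kind of energy, one term at a time. Zero-point energy is the vibrational energy that a molecule keeps even in its lowest state. Counting it, the calculation has a 6.7 kcal/mol barrier in electronic energy with zero-point energy above the separated molecules at ωB97M-V/def2-TZVP//B3LYP-D3(BJ)/def2-SVP in the gas phase. Enthalpy comes next, with a 6.5 kcal/mol barrier in enthalpy above the separated molecules at ωB97M-V/def2-TZVP//B3LYP-D3(BJ)/def2-SVP in the gas phase. Free energy brings an 18.7 kcal/mol barrier in free energy (harmonic, 1 atm) above the separated molecules at ωB97M-V/def2-TZVP//B3LYP-D3(BJ)/def2-SVP in the gas phase. A different treatment of the low modes gives a 20.4 kcal/mol barrier in free energy (low modes after Grimme, 1 atm) above the separated molecules at ωB97M-V/def2-TZVP//B3LYP-D3(BJ)/def2-SVP in the gas phase. The standard state is the remaining choice, and here the saddle point carries a 16.8 kcal/mol barrier in free energy (harmonic, 1 M) above the separated molecules at ωB97M-V/def2-TZVP//B3LYP-D3(BJ)/def2-SVP in the gas phase and an 18.5 kcal/mol barrier in free energy (low modes after Grimme, 1 M) above the separated molecules at ωB97M-V/def2-TZVP//B3LYP-D3(BJ)/def2-SVP in the gas phase. All of these belong to one and the same saddle point.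

Now for the method. Keeping the structures of the saddle point and of the minima on both sides as B3LYP-D3(BJ)/def2-SVP gave them, the barrier in electronic energy above the separated molecules in the gas phase is 2.1 kcal/mol at B3LYP-D3(BJ)/def2-SVP, 5.2 kcal/mol at B3LYP-D3(BJ)/def2-TZVP, 6.9 kcal/mol at M06-2X/6-311+G(d,p), 8.6 kcal/mol at ωB97X-D/def2-TZVP and 6.0 kcal/mol at ωB97M-V/def2-TZVP. Set against the level that produced the geometry, going from B3LYP-D3(BJ)/def2-SVP to B3LYP-D3(BJ)/def2-TZVP//B3LYP-D3(BJ)/def2-SVP, in electronic energy in the gas phase, raises the barrier, counted from the separated molecules, by 3.1 kcal/mol. In the same comparison, going from B3LYP-D3(BJ)/def2-SVP to M06-2X/6-311+G(d,p)//B3LYP-D3(BJ)/def2-SVP, in electronic energy in the gas phase, raises the barrier, counted from the separated molecules, by 4.8 kcal/mol. Once more on that footing, going from B3LYP-D3(BJ)/def2-SVP to ωB97X-D/def2-TZVP//B3LYP-D3(BJ)/def2-SVP, in electronic energy in the gas phase, raises the barrier, counted from the separated molecules, by 6.5 kcal/mol.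

A synthetic chemist has to pick a solvent, and the calculation tries two. For the first of them, going from the gas phase to a conductor-like polarizable continuum model of toluene at B3LYP-D3(BJ)/def2-SVP, in electronic energy, raises the barrier, counted from the separated molecules, by 2.6 kcal/mol. With the second model of that solvent, going from the gas phase to the SMD (solvation model based on density) continuum model of toluene at B3LYP-D3(BJ)/def2-SVP, in electronic energy, raises the barrier, counted from the separated molecules, by 3.0 kcal/mol. Turning to the other solvent, going from the gas phase to a conductor-like polarizable continuum model of acetonitrile at B3LYP-D3(BJ)/def2-SVP, in electronic energy, raises the barrier, counted from the separated molecules, by 4.9 kcal/mol. With its second model, going from the gas phase to the SMD (solvation model based on density) continuum model of acetonitrile at B3LYP-D3(BJ)/def2-SVP, in electronic energy, raises the barrier, counted from the separated molecules, by 5.3 kcal/mol.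

Where does the step lead? The ring closure brings a -48.2 kcal/mol reaction energy in electronic energy between the minima at the two ends of the path at B3LYP-D3(BJ)/def2-SVP in the gas phase. The step shows a -55.5 kcal/mol reaction energy in electronic energy between the minima at the two ends of the path at ωB97M-V/def2-TZVP//B3LYP-D3(BJ)/def2-SVP in the gas phase.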